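`O=[C:2]([CH:7]=[N+:3]=[N-:4])[CH2:6]C1CC1>>[N:4]#[N:3].O=[C:2]=[CH:7][CH2:6]C1CC1`

`O=[C:2]([CH:7]=[N+:3]=[N-:4])[CH2:6]C1OCCO1>>[N:4]#[N:3].O=[C:2]=[CH:7][CH2:6]C1OCCO1`

One class holds both reactions shown: taken from left to right as drawn, either one is a Wolff rearrangement.

Both reactions share one core of labelled atoms, and every change of bonding lies within it. Each left-hand side is one molecule, a diazo ketone: the carbonyl carbon C2 is bonded to C6 and to C7, and C7 carries the chain of N3 and N4. Each right-hand side is two separate molecules: dinitrogen, made of N3 and N4, and a ketene, in which C7 is bonded to C2 and to C6. The new bond C6-C7 forms in both reactions. C6-C2 breaks, and C7-N3 breaks. C2-C7, a single bond on the left-hand side, rises to a double bond on the right-hand side; N3-N4 is drawn double on the left-hand side and triple on the right-hand side. The one group that differs stands on C6, an atom whose bonds change, and it stands there on both sides. In the cyclopropyl member that group is a three-membered ring of carbon atoms, attached through one ring carbon. In the 1,3-dioxolan-2-yl member it is a five-membered ring of three carbon atoms and two oxygen atoms, attached through the ring carbon that lies between the two oxygen atoms.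

Reactants and products keep their gas-phase structures, and the solvent model is applied to these in a single-point calculation; reaction energies are ranked with their signs, the more negative being the lower, and not ranked at 1.0 kcal/mol or less apart; a reaction energy is, for both members, the difference between the separate, relaxed molecules of the two sides, left-hand side subtracted from right-hand side; the four reaction energies are electronic energies, computed at B3LYP-D3(BJ)/def2-SVP. The reaction energies in the gas phase are -22.2 kcal/mol (the cyclopropyl member) and -23.7 kcal/mol (the 1,3-dioxolan-2-yl member); the difference comes to 1.5 kcal/mol, and the lower value belongs to the 1,3-dioxolan-2-yl member. In a conductor-like polarizable continuum model of toluene the cyclopropyl member shows a reaction energy of -20.4 kcal/mol, the 1,3-dioxolan-2-yl member one of -22.1 kcal/mol, so that the 1,3-dioxolan-2-yl member lies 1.7 kcal/mol lower. Subtracting the cyclopropyl member's reaction energy from the 1,3-dioxolan-2-yl member's gives the energy of a formal exchange: the 1,3-dioxolan-2-yl member's reaction forwards, the cyclopropyl member's backwards. As the medium changes, the cyclopropyl member's reaction energy shifts by +1.8 kcal/mol, the 1,3-dioxolan-2-yl member's by +1.6 kcal/mol; with its sign, the difference is -1.5 kcal/mol before and -1.7 kcal/mol after the change, 0.2 kcal/mol apart. The count for this class covers 135 pairs built from 108 reactions: a reaction energy shifts by 1.4 kcal/mol in the median, a difference by 0.3 kcal/mol (sizes only); eight in ten differences change by 0.6 kcal/mol at most; for the 63 pairs that can be ranked in the gas phase, the ranking in the conductor-like model of toluene is the same in 58, reversed in none and too close to call in 5; this pair is one of the pairs counted for the class. On a further pair from this class, take the difference as it stands in the gas phase and use that value in the conductor-like model of toluene: eight pairs out of ten stay within 0.6 kcal/mol; the lower member stays the lower in 58 of 63 pairs that can be ranked; a difference changes by 0.3 kcal/mol in the median, a reaction energy on its own shifts by 1.4 kcal/mol: at least twice as much; whether the continuum model is right in itself, these counts do not say. The rule, applied to this pair, misses by 0.2 kcal/mol, within the 0.6 kcal/mol allowed; the 1,3-dioxolan-2-yl member stays the lower member, in the gas phase and in the conductor-like model of toluene.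

How often such an estimate holds was counted on some computed cases of the class; for further cases it may hold less often.

B3LYP-D3(BJ)/def2-SVP puts the gas-phase reaction energies too high: on the same geometries ωB97M-V/def2-TZVP gives -33.3 kcal/mol for the cyclopropyl member and -35.3 kcal/mol for the 1,3-dioxolan-2-yl member.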